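On seeing the structures, the forecaster thought of a shift of one nitrogen from carbon to nitrogen. The reaction is `[H]/[N:1]=[N:2]/[C:9](=O)[NH:6]N>>N[NH:6][NH:1][N:2]=[C:9]=O`. In the reactant `[H]/[N:1]=[N:2]/[C:9](=O)[NH:6]N`, N6 is bonded to the carbonyl carbon C9 and bears a terminal amino group. C9 is bonded to N2, and N2 is joined by a double bond to N1, which carries a hydrogen. In the product `N[NH:6][NH:1][N:2]=[C:9]=O`, N6 stands on N1, and C9 is part of a cumulated group with N2 on one side and oxygen on the other. As drawn, N6-N1 forms and N6-C9 breaks. N2-N1 drops to a single bond, and C9-N2 rises to a double bond. The reacting atoms N6, C9, N2 and N1 form a ring of four atoms at the transition state.

The forecaster reasoned that N6 would have to bridge C9 and N1 within that small ring. It reasoned that such a ring should be costly, and that the lone pairs involved would help the electronic reorganisation only in part. The forecaster pictured the lone pair on N6 reaching for N1, and it thought that the acyl group on N2 would make N1 ready to accept it. The forecaster argued that C9 would be stabilised while N6 leaves, since oxygen would keep its double bond to C9 and N2 would develop one. The amino group on N6 was expected to make N6 a better nucleophile and to take something off the barrier. From these considerations the forecaster concluded that the rearrangement should be difficult.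

For the geometry, the forecaster assumed that both partial bonds would be stretched by a like share of a full bond, so it expected the same length for each of them. The forecaster judged that the product would lie somewhat above the conjugated reactant, so that the saddle point should show no strong displacement toward either end of the path.

The discussion now turns to the computed geometry, taken bond by bond. The new bond is followed from the saddle point to the product: the optimised structures have N6-N1 at 1.85 Å at the transition state and N6-N1 at 1.48 Å at the product end of the path. On this distance, the blind forecast of 1.80 Å for N6-N1 at the transition state is 0.05 Å shorter than the calculated value and counts as a hit. The bond to carbon starts with N6-C9 at 1.36 Å at the reactant end of the path, and the saddle point shows N6-C9 at 1.64 Å at the transition state. The forecast of 1.80 Å for N6-C9 is 0.16 Å longer than the calculated value.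

How far the bonding has changed is a separate question, and it needs a convention: the charges are IAO charges and the bond orders are of Wiberg's kind, in the IAO basis, at B3LYP-D3(BJ)/def2-SVP. The two bonds that only change their order are found with a bond order of 1.44 for C9-N2 at the transition state and a bond order of 1.24 for N2-N1. For the bonds of N6, N6-N1 has covered 64% of the way to its product bond order, and N6-C9 has covered 45% of the way to its product bond order. In the calculation, the two forming and breaking bonds have made 55% of their change in bond order on average. Regarding the shape of the path, along the path the bonds change in one stage. As to where the saddle point lies, the blind forecast that the transition state would be central holds: the saddle point is central.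

The charges are given as pairs for the same atom. N6 carries -0.24 e on N6 at the reactant end of the path and -0.12 e on N6 at the transition state. C9 carries 0.48 e on C9 at the reactant end of the path and 0.43 e on C9 at the transition state.

What remains is the energy, for which one convention applies throughout: unless something else is named, an energy here is an electronic energy at M06-2X/def2-TZVP on geometries from B3LYP-D3(BJ)/def2-SVP in the gas phase, and a barrier is counted from the minimum at the reactant end of the path. The two minima are separated by a 24.3 kcal/mol reaction energy in electronic energy between the minima at the two ends of the path at M06-2X/def2-TZVP//B3LYP-D3(BJ)/def2-SVP in the gas phase. The climb to the four-membered saddle point comes out as a barrier of 65.0 kcal/mol in electronic energy above the minimum at the reactant end of the path at M06-2X/def2-TZVP//B3LYP-D3(BJ)/def2-SVP in the gas phase. For this quantity, the blind forecast of 38.0 kcal/mol for the barrier in electronic energy above the minimum at the reactant end of the path at M06-2X/def2-TZVP//B3LYP-D3(BJ)/def2-SVP in the gas phase lies 27.0 kcal/mol under the calculated value.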